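`CO[B:3](OC)[CH2:6]/[CH:8]=[CH:2]/c1ccncc1`

The bonds to be made and broken lie among B3, C2, C6 and C8 in this reaction: `CO[B:3](OC)[CH2:6]/[CH:8]=[CH:2]/c1ccncc1>>CO[B:3](OC)[C@H:2](c1ccncc1)[CH:8]=[CH2:6]`. The step drawn here, read from left to right, is a 1,3-borotropic shift of an allylboron compound.

What is the starting molecule? It is a dimethyl boronate. Boron B3 carries two methoxy groups and the methylene carbon C6. C6 is bonded to C8, and C8 is joined by a double bond, drawn trans, to C2. C2 carries one hydrogen and a pyridine ring, attached through the ring carbon opposite the ring nitrogen.

Which bonds change? B3-C2 forms, a new bond from boron to the other end of the three-carbon chain. B3-C6 breaks. C6-C8 rises to a double bond, and C8-C2 drops to a single bond. One bond forms and one breaks, and the remaining two change their order.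

What stays as it was? Both methoxy groups remain on B3, and the pyridine ring remains on C2. The ring nitrogen is part of none of the changing bonds. C6 keeps its two hydrogens, while C8 and C2 keep one each. Reactant and product are therefore isomers, with B3 at one end of the chain C6, C8, C2 in the reactant and at the other end in the product.

What is new in the product? C2 now bears boron, hydrogen, the pyridine ring and C8, and it is a stereocentre, drawn with one configuration. C6 is now a terminal methylene, the end of a vinyl group on C2.

Counted from the reactant at its lowest located minimum: electronic energies, gas phase, geometries from B3LYP-D3(BJ)/def2-SVP throughout.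

+1.7 kcal/mol: by so much this step's barrier moves from M06-2X/def2-TZVP, 40.3 kcal/mol, to ωB97M-V/def2-TZVP, 42.0 kcal/mol. That move has a median of +1.6 kcal/mol in its class (49 steps computed alike) and runs from +1.3 kcal/mol to +1.7 kcal/mol in eight of ten: this step lies at the upper edge of that span. Add the class's median to a barrier at M06-2X/def2-TZVP: in eight of ten or more of these steps the sum lay within 0.3 kcal/mol of the barrier at ωB97M-V/def2-TZVP; on a next step of the class allow for as much. For this step too the sum came within the allowance: 41.9 kcal/mol, 0.1 kcal/mol from its barrier at ωB97M-V/def2-TZVP; with nothing added the two barriers lie 1.7 kcal/mol apart; this step is itself among the 49 steps counted.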